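`C[C:2](C)=[C:4]=O.CC(C(C)C)=[C:6]=[O:8]`

Two methyl groups sit on C2 of the ketene `C[C:2](C)=[C:4]=O`, and next to C2 stands C4, the carbon bonded to the ketene oxygen. The partner ketene, `CC(C(C)C)=[C:6]=[O:8]`, has C6 doubly bonded to O8 on one side and, on the other, doubly bonded to a carbon that bears one methyl group and one isopropyl group. None of C2, C4 and C6 carries a hydrogen. Each molecule offers a carbon-carbon double bond and a carbon-oxygen double bond, and the labels pick a different one from each: C2-C4 in the dimethyl ketene, C6-O8 in its partner. The step ends at `C/C(C(C)C)=[C:6]1\[C:2](C)(C)[C:4](=O)[O:8]1`. Reading the labels across the arrow, C2 is now bonded to C6, and C4 is now bonded to O8. C2-C6 forms, and C4-O8 forms. C2-C4 drops to a single bond, and C6-O8 drops to a single bond. The product contains a four-membered ring of three carbons and one oxygen. Within it, C2 stands between C4 and C6, and O8 closes the path from C4 back to C6. C2 ends with four carbon neighbours: its two methyl groups, C4 and C6. C4 keeps its unlabelled oxygen as a carbonyl oxygen and is bonded to O8, so the ring is a lactone. C6 keeps its double bond to the carbon with the methyl and isopropyl groups, and this double bond now stands outside the ring. How high is the barrier to this reorganisation of four atoms?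

No structure was relaxed in a solvent: each number there rests on single points at the gas-phase geometries and is set against the gas phase; energies are electronic, at B3LYP-D3(BJ)/def2-SVP, the barrier counted from the complex of the two partners; 0.5 kcal/mol or less counts as about the same. In the calculation, the step has a barrier of 27.9 kcal/mol in the gas phase. With the conductor-like model, acetonitrile lowers the barrier by 5.3 kcal/mol; toluene lowers it by 2.8 kcal/mol. With SMD, acetonitrile lowers the barrier by 5.3 kcal/mol; toluene lowers it by 2.4 kcal/mol. The conductor-like model and SMD lie within 0.5 kcal/mol of each other in the barrier, for each solvent. By charge is meant the IAO charge. The labelled atoms are C2 with its two methyl groups, the carbons C4 and C6, and the oxygen O8: at them C2-C6 and C4-O8 form, C2-C4 drops to a single bond, and C6-O8 drops to a single bond. Signs aside, the labelled atoms bear 0.12 e more charge at the transition state than at the reactant end of the path. In every 100 steps computed alike whose labelled atoms bear over 0.10 e more charge, signs aside, at the transition state, acetonitrile in the conductor-like model lowers the barrier in 71, raises it in 9 and leaves it about the same in 20: this step belongs to the 71 with the lower barrier; in SMD acetonitrile lowers this step's barrier.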